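`C/[C-:8]=[C:1](\N)[N@H+:5](N)[CH2:6]C`

Bond C6-C8 has to be made and bond C6-N5 broken in `C/[C-:8]=[C:1](\N)[N@H+:5](N)[CH2:6]C>>C/[C:8](=[C:1](\N)[NH:5]N)[CH2:6]C`. A class here gathers steps in which the same bonds change; in this step a carbon-carbon bond forms and a carbon-nitrogen bond breaks; its fellow members are steps that start from one molecule, from a public data set, recomputed here. Of a structure only the changing bonds, and which of them have an atom in common, decide on membership; 10 non-hydrogen atoms is the largest member's size. The reactant is an open-chain molecule with two formal charges of opposite sign: C8 carries the negative charge and N5 the positive one. C8 bears a methyl group and is joined by a double bond to C1. C1 also bears an amino group and the charged nitrogen N5. N5 is a four-coordinate nitrogen: its partners are C1, one hydrogen, the nitrogen of a second amino group, and the methylene carbon C6. C6 carries a methyl group and two hydrogens, and with them forms an ethyl group on N5. C8 and N5 are both neighbours of C1. The step carries the ethyl group from N5 to C8, between these two neighbours of C1. In the product, the new C6-C8 bond gives C8 an ethyl group in addition to its methyl group, and both formal charges are gone: N5 is a neutral nitrogen bearing C1, one hydrogen and the amino group. Barriers from the minimum at the reactant end of the path, in electronic energy, in the gas phase, on geometries optimised at B3LYP-D3(BJ)/def2-SVP. This step's barrier is 42.3 kcal/mol at B3LYP-D3(BJ)/def2-SVP and 47.9 kcal/mol at ωB97M-V/def2-TZVP: it moves by +5.6 kcal/mol. In its class, 155 steps computed alike, the same change comes to +0.3 kcal/mol in the median and to between -5.1 kcal/mol and +6.3 kcal/mol in eight of ten: this step lies inside that span. The class's median move is small, +0.3 kcal/mol, so it is the allowance that counts; take the barrier at B3LYP-D3(BJ)/def2-SVP of a next step computed alike and add the median of its class; the barrier at ωB97M-V/def2-TZVP should lie within 6.0 kcal/mol of that: the sum lay that near in eight of ten or more of the steps counted. This step's own barriers, 42.3 kcal/mol at B3LYP-D3(BJ)/def2-SVP and 47.9 kcal/mol at ωB97M-V/def2-TZVP, differ by 5.6 kcal/mol; once the median is added the distance is 5.3 kcal/mol (the sum: 42.6 kcal/mol): within the allowance. This step is one of the 155 steps counted.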